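`FC(F)(F)c1ccc([C@@H:9]2[CH:4]=[CH:2][CH2:6]2)cc1>>FC(F)(F)c1ccc(/[CH:9]=[CH:4]/[CH:2]=[CH2:6])cc1`

`c1ccc(C[C@H:9]2[CH:4]=[CH:2][CH2:6]2)cc1>>c1ccc(C/[CH:9]=[CH:4]/[CH:2]=[CH2:6])cc1`

As drawn, from left to right, either reaction is an electrocyclic ring opening of a cyclobutene.

The single change between the two structures is the group on C9. The 4-(trifluoromethyl)phenyl member bears there a benzene ring, bonded directly to C9, with a trifluoromethyl group at the ring position opposite that bond. The benzyl member bears a methylene carbon, which carries an unsubstituted phenyl ring and separates that ring from C9. Each reactant is a cyclobutene with one substituent on its four-membered ring. Within the ring of either molecule, C4 and C2 share the double bond, C6 is a methylene carbon, and C9 is a saturated carbon holding one hydrogen, bonded to both C4 and C6. In both reactions one bond breaks, C9-C6, and the ring opens there. C9-C4 rises to a double bond, C2-C6 rises to a double bond, and C4-C2 drops to a single bond. The varied group therefore stands on an atom that loses a bond. Each product is an open-chain conjugated diene with C6 as its methylene end and with the group on C9 trans to C2 across C9-C4.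

All barriers here come from one level, B3LYP-D3(BJ)/def2-SVP, in the gas phase; no lower barrier is named where the two lie within 1.0 kcal/mol; each structure is optimised at B3LYP-D3(BJ)/def2-SVP, and the harmonic frequencies are computed on it at the same level; a barrier means, for both members, the height above the reactant at its lowest located minimum; for the free energies every molecule counts as an ideal gas at 1 atm and 298.15 K. In electronic energy the calculation gives 27.7 kcal/mol for the 4-(trifluoromethyl)phenyl member and 33.4 kcal/mol for the benzyl member: the two lie 5.7 kcal/mol apart, and the 4-(trifluoromethyl)phenyl member has the lower barrier. The 4-(trifluoromethyl)phenyl member's barrier stands at 26.5 kcal/mol and the benzyl member's at 31.1 kcal/mol in free energy; the gap is 4.6 kcal/mol, and the lower barrier is the 4-(trifluoromethyl)phenyl member's. The change from electronic energy to free energy moves the 4-(trifluoromethyl)phenyl member's barrier by -1.2 kcal/mol and the benzyl member's by -2.3 kcal/mol; the gap, the benzyl member's barrier less the 4-(trifluoromethyl)phenyl member's, goes from +5.7 kcal/mol to +4.6 kcal/mol: a move of 1.1 kcal/mol. Taking the counted pairs of the class together, 177 pairs of 120 reactions, barriers move by 1.7 kcal/mol in the median, gaps by 0.4 kcal/mol, each taken without its sign; in eight of ten pairs the gap moves by 0.7 kcal/mol at most; counted over the 110 pairs whose gap is called in electronic energy: the same order in free energy in 100, the other order in none, too close to call in 10; the count takes in this pair too. Should a further pair of this class come up, the gap in free energy is estimated as the gap in electronic energy, plus or minus 0.7 kcal/mol in eight cases of ten; against a gap's 0.4 kcal/mol, a barrier's own median move is 1.7 kcal/mol: twice as much or more; the 0.7 kcal/mol comes from the spread of the gaps' moves and says nothing of the error of the harmonic treatment. This pair's gap moves by 1.1 kcal/mol, beyond the allowance of 0.7 kcal/mol; and the order stands: the lower barrier is the 4-(trifluoromethyl)phenyl member's in electronic energy and in free energy.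

How often such an estimate holds was counted on some computed cases of the class; for further cases it may hold less often.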